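A: Look at the sulfur in `C[C:4](=[CH2:8])[CH2:5][O:7][S@@:9](=O)c1ccoc1>>C[C:4]([CH2:8][S:9](=O)(c1ccoc1)=[O:7])=[CH2:5]`. On the left, S9 carries a furan ring, bound through a ring carbon, and a doubly bonded oxygen, and it is joined to O7. O7 links S9 to the methylene C5. Next to C5 stands C4, which bears a methyl group and the terminal methylene C8.

B: Then the right side has S9 on C8. Which bonds have to change?

A: C8-S9 forms and C5-O7 breaks.

B: And around those two?

A: C4-C5 rises to a double bond, C8-C4 drops to a single bond, and O7-S9 rises to a double bond. The step drawn here, read from left to right, is a [2,3] rearrangement of an allyl sulfinate to an allyl sulfone.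

B: Where does the geometry come from?

A: The saddle point and the minima on both sides were optimised at B3LYP-D3(BJ)/def2-SVP. At the saddle point the reacting atoms form a ring of five atoms. Every other level is a single point on those geometries.

B: Two questions are open, then. How high is the barrier, and how far does that number differ from one level to the next?

A: The setting, unless another is named: electronic energy, B3LYP-D3(BJ)/def2-SVP, the gas phase, with a barrier measured from the reactant at its lowest located minimum. The calculation finds a barrier that comes to 37.8 kcal/mol above the reactant at its lowest located minimum, in electronic energy at B3LYP-D3(BJ)/def2-SVP in the gas phase.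

B: Which single point comes first?

A: With one other basis set, the step carries a barrier that comes to 35.8 kcal/mol above the reactant at its lowest located minimum, in electronic energy at B3LYP-D3(BJ)/6-31G(d)//B3LYP-D3(BJ)/def2-SVP in the gas phase.

B: And with the next basis set?

A: That one brings a barrier that comes to 31.3 kcal/mol above the reactant at its lowest located minimum, in electronic energy at B3LYP-D3(BJ)/def2-TZVP//B3LYP-D3(BJ)/def2-SVP in the gas phase.

B: Now the other functional.

A: There the step has a barrier that comes to 45.6 kcal/mol above the reactant at its lowest located minimum, in electronic energy at M06-2X/6-31G(d)//B3LYP-D3(BJ)/def2-SVP in the gas phase.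

B: What about the two ends of the path?

A: The optimised structures themselves give a reaction energy that comes to 2.6 kcal/mol between the reactant and the product, each at its lowest located minimum, in electronic energy at B3LYP-D3(BJ)/def2-SVP in the gas phase. The first single point has a reaction energy that comes to -1.6 kcal/mol between the reactant and the product, each at its lowest located minimum, in electronic energy at B3LYP-D3(BJ)/6-31G(d)//B3LYP-D3(BJ)/def2-SVP in the gas phase. The second has a reaction energy that comes to -11.5 kcal/mol between the reactant and the product, each at its lowest located minimum, in electronic energy at B3LYP-D3(BJ)/def2-TZVP//B3LYP-D3(BJ)/def2-SVP in the gas phase. The third has a reaction energy that comes to 0.7 kcal/mol between the reactant and the product, each at its lowest located minimum, in electronic energy at M06-2X/6-31G(d)//B3LYP-D3(BJ)/def2-SVP in the gas phase.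

B: Back to the saddle point. How far does each barrier lie from the one at the geometry's own level?

A: Take them in the same sequence. From B3LYP-D3(BJ)/def2-SVP to B3LYP-D3(BJ)/6-31G(d)//B3LYP-D3(BJ)/def2-SVP the barrier, counted from the reactant at its lowest located minimum, falls by 2.0 kcal/mol; both barriers are in electronic energy in the gas phase.

B: And the next basis set?

A: From B3LYP-D3(BJ)/def2-SVP to B3LYP-D3(BJ)/def2-TZVP//B3LYP-D3(BJ)/def2-SVP the barrier, counted from the reactant at its lowest located minimum, falls by 6.5 kcal/mol; both barriers are in electronic energy in the gas phase.

B: And the other functional?

A: From B3LYP-D3(BJ)/def2-SVP to M06-2X/6-31G(d)//B3LYP-D3(BJ)/def2-SVP the barrier, counted from the reactant at its lowest located minimum, rises by 7.8 kcal/mol; both barriers are in electronic energy in the gas phase.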